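Two molecules meet in `C[C:7](C)=[CH:4]N.N[CH:1]=[O:5]>>C[C:7]1(C)[CH:1](N)[O:5][CH:4]1N`. One is an enamine, an alkene with two methyl groups on one carbon and an amino group on the other. Its partner is formamide, a carbonyl group that bears an amino group. The product is an oxetane, a ring of three carbons and one oxygen. C7-C1 forms and C4-O5 forms.

In the calculation, where the path begins, the two partners lie side by side in one complex.

Atom by atom, the IAO charge, at B3LYP-D3(BJ)/def2-SVP, in e at the reactant end of the path, then at the transition state, then at the product end: C7 -0.08, -0.04, 0.02; C4 -0.05, 0.14, 0.19; O5 -0.46, -0.69, -0.49; C1 0.32, 0.28, 0.19.

O5 is the carbonyl oxygen of formamide and becomes the ring oxygen of the oxetane. For this atom the calculation finds that O5 is more negative at the transition state than at either end of the path: by 0.23 e than at the reactant end, by 0.20 e than at the product end.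

C4 is the alkene carbon that carries the amino group, and in the product it sits next to the ring oxygen. On the carbon side, the largest shift toward positive charge among the labelled atoms on the way to the transition state is C4's: 0.19 e.

Signs left aside, there is more charge on the labelled atoms at the transition state than at the reactant end of the path or at the product end.

Bond by bond, the Wiberg order (IAO basis, at B3LYP-D3(BJ)/def2-SVP) at the reactant end of the path, the transition state, the product end: C7-C1 0.00, 0.67, 0.94; C4-O5 0.00, 0.20, 0.89; C7-C4 1.74, 1.10, 0.94; C1-O5 1.72, 1.24, 0.90.

C7-C1 joins the dimethyl-bearing alkene carbon to the carbonyl carbon, while C4-O5 joins the amino-bearing alkene carbon to the carbonyl oxygen. By the computed bond orders, among the bonds that form or break the one furthest along at the transition state is C7-C1, which forms, at 71% of its change in bond order; the one least far along is C4-O5, which forms, at 23%.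

Added up over the changing bonds that end at one atom, the Wiberg orders at the reactant end of the path, at the transition state and at the product end come to: O5 (C4-O5 and C1-O5): 1.72, 1.44, 1.79, lowest at the transition state; C4 (C4-O5 and C7-C4): 1.74, 1.30, 1.83, lowest at the transition state.

Where a labelled atom with two or more changing bonds is more negative at the transition state than at either end of the path, the sum of these bonds' orders is lowest at the transition state, by 0.10 or more against both ends, in 95 of every 100 such atoms in the steps computed for this set as this one was, neither lowest nor highest by that much in 5, and highest in 0; O5 belongs to the 95 with the lowest sum at the transition state.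

At the transition state the reacting atoms C7, C1, O5 and C4 form a ring of four atoms. Closing this ring has a barrier of 39.9 kcal/mol in electronic energy above the separated molecules at ωB97M-V/def2-TZVP//B3LYP-D3(BJ)/def2-SVP in the gas phase.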